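What sits on the atoms that react? Take the cyclopropyl member as drawn: `[CH2:9]=[CH:6][CH:4]=[CH2:8].C/[N:1]=[CH:7]/C1CC1>>C[N:1]1[CH2:8][CH:4]=[CH:6][CH2:9][C@@H:7]1C1CC1`. One partner is the diene `[CH2:9]=[CH:6][CH:4]=[CH2:8]`, four carbons in a row with hydrogens alone on them. Its two end carbons are C9 and C8, and its two inner carbons are C6 and C4. The other partner is `C/[N:1]=[CH:7]/C1CC1`, with a carbon-nitrogen double bond between N1 and C7. N1 bears a methyl group. C7 bears one hydrogen and the cyclopropyl group.

Which bonds change? C9-C7 forms and C8-N1 forms, and these two new bonds close the ring of the product `C[N:1]1[CH2:8][CH:4]=[CH:6][CH2:9][C@@H:7]1C1CC1`. That ring holds six atoms: N1, C8, C4, C6, C9 and C7. In the same drawing, C7-N1 drops to a single bond, C9-C6 and C4-C8 drop to single bonds, and C6-C4 rises to a double bond.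

What differs from member to member? The group on C7, and nothing else in the drawing. The cyclobutyl member has the partner `C/[N:1]=[CH:7]/C1CCC1`, the 3-fluorophenyl member has `C/[N:1]=[CH:7]/c1cccc(F)c1`, and the 1,3-dioxolan-2-yl member has `C/[N:1]=[CH:7]/C1OCCO1`. In each of them the varied group is joined directly to C7, one of the atoms that takes up a new bond. The atom of the group that is bound to C7 is a ring carbon in all four members, and it stands two bonds away from N1.

How do the groups sort as drawn? The cyclopropyl and cyclobutyl groups belong together: rings of carbon and hydrogen alone, of three and four atoms, with single bonds throughout. The 1,3-dioxolan-2-yl group is also a ring of single bonds, of five atoms, but the ring carbon bound to C7 carries two oxygens. The 3-fluorophenyl group stands apart: a ring of six carbons with alternating double bonds, and a fluorine meta to the carbon bound to C7.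

What should these differences do to the barrier? The forecaster pictured the partner with the carbon-nitrogen double bond as the electron-poor side of the reaction. It reasoned that a group pulling charge away from C7 would ease the attack of the diene. It reasoned that a group pushing electrons into that double bond would make the partner reluctant. The forecaster expected that the 3-fluorophenyl member would come lowest, since its ring would spread the developing charge and its fluorine would pull further. The forecaster thought that the 1,3-dioxolan-2-yl group would withdraw charge through its oxygens but would offer no conjugating system, and it judged that this member would come second. The forecaster assumed that the two saturated carbon rings would donate weakly and would raise the barrier. It expected that the cyclopropyl ring would be the stronger donor through its bent bonds, and it expected that this member would come highest with the cyclobutyl member just below.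

How high are the barriers? Unless something else is named, an energy here is an electronic energy at ωB97M-V/def2-TZVP on geometries from B3LYP-D3(BJ)/def2-SVP in the gas phase and a barrier is counted from the separated molecules. Each member's transition state is the endo one; the exo paths are not compared here. As for the sequence of the four barriers, the blind forecast that the barriers would rise in the order the 3-fluorophenyl member, the 1,3-dioxolan-2-yl member, the cyclobutyl member and the cyclopropyl member holds as far as the calculation tells them apart: in rising order of the barrier in electronic energy above the separated molecules at ωB97M-V/def2-TZVP//B3LYP-D3(BJ)/def2-SVP in the gas phase: the 3-fluorophenyl member, 25.6 kcal/mol, and the cyclobutyl member, 25.7 kcal/mol, and the 1,3-dioxolan-2-yl member, 25.8 kcal/mol, about the same; the cyclopropyl member, 28.2 kcal/mol. Across the four members the calculation finds a range of 2.6 kcal/mol between the lowest and the highest value of the barrier in electronic energy above the separated molecules at ωB97M-V/def2-TZVP//B3LYP-D3(BJ)/def2-SVP in the gas phase in the series.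

What does a second reckoning on the same saddle points give? It starts with a 22.3 kcal/mol barrier in electronic energy above the separated molecules at B3LYP-D3(BJ)/def2-SVP in the gas phase for the cyclopropyl member. Beside that comes a 20.0 kcal/mol barrier in electronic energy above the separated molecules at B3LYP-D3(BJ)/def2-SVP in the gas phase for the cyclobutyl member. Next stands an 18.7 kcal/mol barrier in electronic energy above the separated molecules at B3LYP-D3(BJ)/def2-SVP in the gas phase for the 3-fluorophenyl member. The ring with two oxygens brings an 18.2 kcal/mol barrier in electronic energy above the separated molecules at B3LYP-D3(BJ)/def2-SVP in the gas phase for the 1,3-dioxolan-2-yl member. For this reckoning the calculation has a range of 4.1 kcal/mol between the lowest and the highest value of the barrier in electronic energy above the separated molecules at B3LYP-D3(BJ)/def2-SVP in the gas phase in the series.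

Does the reaction energy go along with the barrier here? In rising order of the reaction energy in electronic energy between the separate, relaxed molecules of the two sides at ωB97M-V/def2-TZVP//B3LYP-D3(BJ)/def2-SVP in the gas phase: the 1,3-dioxolan-2-yl member, -35.5 kcal/mol; the cyclobutyl member, -32.7 kcal/mol, and the cyclopropyl member, -32.5 kcal/mol, and the 3-fluorophenyl member, -32.0 kcal/mol, about the same.

And the two new bonds at the transition state, how long are they? Take the carbon-carbon contact at C7. In rising order of the length of C9-C7 at the transition state: the 1,3-dioxolan-2-yl member, 2.14 Å; the cyclobutyl member, 2.25 Å, and the cyclopropyl member, 2.25 Å, about the same; the 3-fluorophenyl member, 2.57 Å. The contact at N1 gets the same question. In rising order of the length of C8-N1 at the transition state: the 3-fluorophenyl member, 1.83 Å; the cyclopropyl member, 2.00 Å, and the cyclobutyl member, 2.02 Å, about the same; the 1,3-dioxolan-2-yl member, 2.15 Å.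

What do these distances look like in terms of bonding? By bond order is meant the Wiberg bond order in the IAO basis, at B3LYP-D3(BJ)/def2-SVP. The bond at C7 comes up for this measure again: in rising order of the share of its change in bond order that C9-C7 has made at the transition state: the 3-fluorophenyl member, 21%; the cyclobutyl member, 36%, and the cyclopropyl member, 36%, and the 1,3-dioxolan-2-yl member, 41%, about the same. Now the bond at N1: in rising order of the share of its change in bond order that C8-N1 has made at the transition state: the 1,3-dioxolan-2-yl member, 37%; the cyclobutyl member, 45%, and the cyclopropyl member, 46%, about the same; the 3-fluorophenyl member, 58%.

Two members get a statement of their own on the pair of new bonds. At the transition state of the 1,3-dioxolan-2-yl member, C9-C7 and C8-N1 are about equally far along. At the transition state of the 3-fluorophenyl member, C9-C7 is less advanced than C8-N1.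

Where along the path does each transition state sit? The transition state of the 1,3-dioxolan-2-yl member is early, and the transition state of the 3-fluorophenyl member is early. For the two saturated carbon rings, the transition state of the cyclopropyl member is central, and the transition state of the cyclobutyl member is central.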